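The bonds that form in `COC(=O)[C:5](C(C)=O)=[N+:3]=[N-:7].N#C[C:9](C#N)=[CH2:6]>>COC(=O)[C@@:5]1(C(C)=O)[N:3]=[N:7][CH2:6][C:9]1(C#N)C#N` are C5-C9 and N7-C6. C5-N3 drops to a single bond, and C9-C6 drops to a single bond. C5 carries the ester group and the acetyl group, C9 carries the two cyano groups, and C6 is the methylene end. C5, N3, N7, C6 and C9 make up the ring of the product, a ring of five atoms.

The step drawn here, read from left to right, is a 1,3-dipolar cycloaddition of a diazo compound to an alkene.

Which structures stand behind the energies? The saddle point and the minima on both sides were optimised at B3LYP-D3(BJ)/def2-SVP, and at that saddle point the reacting atoms form a ring of five atoms. Every other level here is a single point on those structures.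

What does each of the other levels do to the barrier of this step? What barrier does each one give, and what reaction energy? Unless the sentence names something else, read every energy as electronic energy at B3LYP-D3(BJ)/def2-SVP in the gas phase and every barrier as measured from the separated molecules.

The shifts come first, opening with the two levels that keep the basis set of the optimisation. Going from B3LYP-D3(BJ)/def2-SVP to PBE0-D3(BJ)/def2-SVP//B3LYP-D3(BJ)/def2-SVP, in electronic energy in the gas phase, lowers the barrier, counted from the separated molecules, by 1.5 kcal/mol. The second of this pair is the long-range corrected one. Going from B3LYP-D3(BJ)/def2-SVP to ωB97X-D/def2-SVP//B3LYP-D3(BJ)/def2-SVP, in electronic energy in the gas phase, raises the barrier, counted from the separated molecules, by 3.8 kcal/mol.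

The other basis set in the series comes with two further levels. Going from B3LYP-D3(BJ)/def2-SVP to M06-2X/def2-TZVP//B3LYP-D3(BJ)/def2-SVP, in electronic energy in the gas phase, raises the barrier, counted from the separated molecules, by 7.6 kcal/mol. The last of the series remains. Going from B3LYP-D3(BJ)/def2-SVP to ωB97M-V/def2-TZVP//B3LYP-D3(BJ)/def2-SVP, in electronic energy in the gas phase, raises the barrier, counted from the separated molecules, by 6.2 kcal/mol.

How high, then, is the barrier itself at each level? The starting point is a barrier of 14.5 kcal/mol in electronic energy above the separated molecules at B3LYP-D3(BJ)/def2-SVP in the gas phase. Next stands a barrier of 13.0 kcal/mol in electronic energy above the separated molecules at PBE0-D3(BJ)/def2-SVP//B3LYP-D3(BJ)/def2-SVP in the gas phase. Then comes a barrier of 18.3 kcal/mol in electronic energy above the separated molecules at ωB97X-D/def2-SVP//B3LYP-D3(BJ)/def2-SVP in the gas phase. On the other basis set, the calculation offers a barrier of 22.1 kcal/mol in electronic energy above the separated molecules at M06-2X/def2-TZVP//B3LYP-D3(BJ)/def2-SVP in the gas phase. The series of barriers closes with a barrier of 20.7 kcal/mol in electronic energy above the separated molecules at ωB97M-V/def2-TZVP//B3LYP-D3(BJ)/def2-SVP in the gas phase.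

Where does the step end at each level? The series of reaction energies opens with a reaction energy that comes to -9.0 kcal/mol in electronic energy between the separate, relaxed molecules of the two sides at B3LYP-D3(BJ)/def2-SVP in the gas phase. Next stands a reaction energy that comes to -16.7 kcal/mol in electronic energy between the separate, relaxed molecules of the two sides at PBE0-D3(BJ)/def2-SVP//B3LYP-D3(BJ)/def2-SVP in the gas phase. Then comes a reaction energy that comes to -15.6 kcal/mol in electronic energy between the separate, relaxed molecules of the two sides at ωB97X-D/def2-SVP//B3LYP-D3(BJ)/def2-SVP in the gas phase. The fourth entry is a reaction energy that comes to -9.4 kcal/mol in electronic energy between the separate, relaxed molecules of the two sides at M06-2X/def2-TZVP//B3LYP-D3(BJ)/def2-SVP in the gas phase. The series closes with a reaction energy that comes to -14.8 kcal/mol in electronic energy between the separate, relaxed molecules of the two sides at ωB97M-V/def2-TZVP//B3LYP-D3(BJ)/def2-SVP in the gas phase.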